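Look at the step as drawn, `CO[B:8](OC)[CH2:2]/[CH:5]=[CH:7]/Cl.C[CH:4]=[O:9]>>CO[B:8](OC)[O:9][C@H:4](C)[C@H:7](Cl)[CH:5]=[CH2:2]`, and you find two methoxy groups on boron B8 and a chlorine atom on C7.

The step drawn here, read from left to right, is an allylboration of an aldehyde.

What are the two molecules on the left? One is a boron compound: B8 carries its two methoxy groups and a three-carbon chain, bound through the methylene carbon C2. In that chain the double bond lies between C5 and C7, with C2 and the chlorine trans across it. The other molecule is acetaldehyde: C4 carries a methyl group and a hydrogen, and it is double-bonded to O9.

What stands on the right? One molecule, a borate ester, in which B8 has three oxygen atoms: those of the two methoxy groups and O9. Which bonds are new? C7-C4 forms, and B8-O9 forms. Which bond is gone? C2-B8 breaks. And the double bonds? O9-C4 drops to a single bond, C7-C5 drops to a single bond, and C5-C2 rises to a double bond, with C2 now a methylene end. On the product side, C7 carries the chlorine, a hydrogen, C5 and C4, while C4 carries the methyl group, a hydrogen, O9 and C7. You see both drawn as stereocentres with a defined configuration.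

A reaction energy is the difference between the separate, relaxed molecules of the two sides; all energies are electronic energies in the gas phase; the two levels differ in how the energy is computed, not in the structures: the geometries are those of B3LYP-D3(BJ)/def2-SVP. At B3LYP-D3(BJ)/def2-SVP this step's reaction energy is -45.8 kcal/mol; at ωB97M-V/def2-TZVP it is -43.7 kcal/mol: the reaction energy shifts by +2.1 kcal/mol. Within the class, over 98 counted steps, the median shift is +2.0 kcal/mol and eight of ten fall between +0.6 kcal/mol and +2.9 kcal/mol; this step is among those counted and lies inside that span. For a further step of this class, its reaction energy at B3LYP-D3(BJ)/def2-SVP plus 2.0 kcal/mol stands for the one at ωB97M-V/def2-TZVP, give or take 1.4 kcal/mol, that span's farthest reach from its median; the margin is on the shift between the two levels alone, not on how accurate either level is. Worked on this step, -45.8 kcal/mol plus 2.0 kcal/mol makes -43.8 kcal/mol; the calculation at ωB97M-V/def2-TZVP has -43.7 kcal/mol; the two values lie 0.1 kcal/mol apart, inside the margin.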